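The forecaster judged the two reactants a sluggish pair at first sight, with neither one activated. The step in question is `CCC/[C:5](C)=[S+:9]/[O-:8].c1coc(C[C:6]#[CH:4])n1>>CCC[C@@:5]1(C)[S:9][O:8][C:6](Cc2ncco2)=[CH:4]1`. The step drawn here, read from left to right, is a 1,3-dipolar cycloaddition of a sulfine (a thiocarbonyl oxide) to an alkyne. Partner A is `CCC/[C:5](C)=[S+:9]/[O-:8]`, which bears C5, O8 and S9, and partner B is `[CH:4]#[C:6]Cc1ncco1`, which bears C4 and C6.

C5 carries a propyl group and a methyl group and is bonded to S9, which bears the formal positive charge. O8, bonded to S9, bears the formal negative charge. In the other reactant, C4 is the terminal alkyne carbon and still carries its hydrogen. C6 is the internal alkyne carbon and carries a methylene group, which joins it to the oxazole ring at the ring carbon between oxygen and nitrogen. The product contains the new bonds C5-C4 and O8-C6, in a five-membered ring of C5, S9, O8, C6 and C4, and a double bond remains between C4 and C6, while the C5-S9 double bond becomes single.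

The forecaster reasoned that alkyl groups on C5 would neither narrow the frontier orbital gap of partner A nor polarize it strongly. It reasoned that the saturated methylene carbon would insulate the alkyne of partner B from the oxazole ring. The forecaster expected an electronic barrier from this lack of activation, and it reasoned that the combination of two molecules would add free energy on top. Bending the alkyne toward the geometry of the adduct should cost energy as well. The forecaster inferred its figure for the free-energy barrier from these costs.

For the two distances, the forecaster argued that C4 would be the more accessible end of the alkyne and, probably mistakenly, that C5 would be the more nucleophilic end of the dipole, which in a sulfine is usually taken to be the oxygen. The forecaster expected C5-C4 to be more advanced than O8-C6, since O8-C6 would form at the substituted carbon and involve the harder oxygen end. Both distances should stay long. The transition state should be central on the path, neither early nor late.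

The path runs in one stage. The height of the climb comes next. Unless something else is named, an energy here is a free energy (harmonic, 1 atm) at ωB97M-V/def2-TZVP on geometries from B3LYP-D3(BJ)/def2-SVP in the gas phase, and a barrier is counted from the separated molecules. The saddle point stands at a barrier of 12.9 kcal/mol in electronic energy above the separated molecules at B3LYP-D3(BJ)/def2-SVP in the gas phase. The barrier in free energy (harmonic, 1 atm) above the separated molecules in the gas phase, always with the saddle point and the minima on both sides as optimised at B3LYP-D3(BJ)/def2-SVP, comes to 26.9 kcal/mol at B3LYP-D3(BJ)/def2-SVP, 35.5 kcal/mol at B3LYP-D3(BJ)/def2-TZVP, 32.3 kcal/mol at M06-2X/6-311+G(d,p), 37.8 kcal/mol at M06-2X/def2-TZVP and 36.8 kcal/mol at ωB97M-V/def2-TZVP. The blind forecast of 26.0 kcal/mol for the barrier in free energy (harmonic, 1 atm) above the separated molecules at ωB97M-V/def2-TZVP//B3LYP-D3(BJ)/def2-SVP in the gas phase was 10.8 kcal/mol too low.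

The next question is what each partner pays to reach the saddle point. The electronic distortion energy of partner B at B3LYP-D3(BJ)/def2-SVP in the gas phase, 10.5 kcal/mol, is smaller than that of partner A, 18.1 kcal/mol. Against these costs stands an electronic interaction energy of -15.8 kcal/mol between the two distorted partners at the transition state at B3LYP-D3(BJ)/def2-SVP in the gas phase. Two continuum media offer a further view of the climb. Going from the gas phase to the SMD (solvation model based on density) continuum model of acetonitrile at B3LYP-D3(BJ)/def2-SVP, in electronic energy, raises the barrier, counted from the separated molecules, by 2.8 kcal/mol. Going from the gas phase to the SMD (solvation model based on density) continuum model of toluene at B3LYP-D3(BJ)/def2-SVP, in electronic energy, raises the barrier, counted from the separated molecules, by 1.9 kcal/mol. The complete step comes with a reaction energy in free energy (harmonic, 1 atm) between the separate, relaxed molecules of the two sides at ωB97M-V/def2-TZVP//B3LYP-D3(BJ)/def2-SVP in the gas phase that comes to -32.9 kcal/mol.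

Now the geometry of the saddle point. The optimised structure has C5-C4 measuring 2.15 Å at the transition state. The forecast of 2.22 Å for C5-C4 was 0.07 Å too long, which counts as a hit. On the oxygen side, the structure has O8-C6 measuring 2.23 Å. The forecast of 2.40 Å for O8-C6 was 0.17 Å too long. The product end of the path has C5-C4 measuring 1.51 Å at the product end of the path and O8-C6 measuring 1.36 Å.

How far the bonding has travelled is a question for the electron count. Bond orders are Wiberg bond orders in the IAO basis and charges are IAO charges, at B3LYP-D3(BJ)/def2-SVP. The new contacts carry a C5-C4 bond order of 0.37 at the transition state and an O8-C6 bond order of 0.26. The bonds inherited from the two reactants stand at a C5-S9 bond order of 1.27, a C4-C6 bond order of 2.48 and an S9-O8 bond order of 1.14. C5-C4 has covered 37% of the way to its product bond order, and O8-C6 has covered 25% of the way to its product bond order. On average the two forming bonds stand at 31% of their change in bond order. The calculation assigns a synchronicity of 0.81 at the transition state. The blind forecast that the transition state would be central does not hold: the transition state is early.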